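Start with what you can read off the drawing: `COC(=O)[c:4]1c(=O)o[cH:1][cH:6][cH:2]1.C[C:5](C)=[CH2:8]>>COC(=O)[C@@:4]12C(=O)O[C@@H:1]([CH:6]=[CH:2]1)[CH2:8][C:5]2(C)C`. Look at the atoms that carry labels. C4 bears the methyl ester group and is also bonded to the ring carbonyl carbon, so two carbonyl groups stand right beside it. C1 carries one hydrogen and is bonded to the ring oxygen. C2 and C6 lie between C4 and C1, each with one hydrogen. On the alkene, C5 bears two methyl groups, and C8 is the methylene end.

What has to change? Two bonds form, C4-C5 and C1-C8. C5-C8 drops to a single bond, C4-C2 and C6-C1 drop to single bonds, and C2-C6 rises to a double bond.

As drawn, from left to right, this step is a Diels-Alder reaction of a 2-pyrone with an alkene.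

So how high is the barrier? And when you say "the barrier", which number do you mean? Does it depend on the kind of energy you count, on the level of theory, on the medium? Let us take these in turn, and let us fix our footing. What follows is electronic energy at ωB97M-V/def2-TZVP on geometries from B3LYP-D3(BJ)/def2-SVP in the gas phase wherever nothing else is named, with each barrier counted from the separated molecules.

On that footing, the calculation assigns this saddle point a barrier in electronic energy above the separated molecules at ωB97M-V/def2-TZVP//B3LYP-D3(BJ)/def2-SVP in the gas phase that comes to 17.9 kcal/mol.

Now walk through the kinds of energy. Put in the zero-point energy and you have a barrier in electronic energy with zero-point energy above the separated molecules at ωB97M-V/def2-TZVP//B3LYP-D3(BJ)/def2-SVP in the gas phase that comes to 19.3 kcal/mol. Next in line stands a barrier in enthalpy above the separated molecules at ωB97M-V/def2-TZVP//B3LYP-D3(BJ)/def2-SVP in the gas phase that comes to 18.6 kcal/mol. What about free energy? The harmonic treatment yields a barrier in free energy (harmonic, 1 atm) above the separated molecules at ωB97M-V/def2-TZVP//B3LYP-D3(BJ)/def2-SVP in the gas phase that comes to 32.9 kcal/mol. Treat the low modes differently and you arrive at a barrier in free energy (low modes after Grimme, 1 atm) above the separated molecules at ωB97M-V/def2-TZVP//B3LYP-D3(BJ)/def2-SVP in the gas phase that comes to 33.0 kcal/mol.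

One choice remains here. The standard state is the agreed concentration of each dissolved species, the reference to which a free energy is tied. Switch the harmonic figure to that molar reference and you read a barrier in free energy (harmonic, 1 M) above the separated molecules at ωB97M-V/def2-TZVP//B3LYP-D3(BJ)/def2-SVP in the gas phase that comes to 31.0 kcal/mol. The low-mode counterpart is a barrier in free energy (low modes after Grimme, 1 M) above the separated molecules at ωB97M-V/def2-TZVP//B3LYP-D3(BJ)/def2-SVP in the gas phase that comes to 31.1 kcal/mol.

What does the level of theory do? Keep the geometries and swap the method for the energy. On the geometries optimised at B3LYP-D3(BJ)/def2-SVP, the saddle point's and those of the minima on both sides, the barrier in electronic energy above the separated molecules in the gas phase comes to 12.8 kcal/mol at B3LYP-D3(BJ)/def2-SVP, 12.7 kcal/mol at B3LYP-D3(BJ)/6-31G(d), 17.6 kcal/mol at M06-2X/def2-TZVP and 17.9 kcal/mol at ωB97M-V/def2-TZVP.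

And against the geometry's own level? Going from B3LYP-D3(BJ)/def2-SVP to B3LYP-D3(BJ)/6-31G(d)//B3LYP-D3(BJ)/def2-SVP, in electronic energy in the gas phase, moves the barrier, counted from the separated molecules, by 0.1 kcal/mol, which counts as about the same. In the same comparison, going from B3LYP-D3(BJ)/def2-SVP to M06-2X/def2-TZVP//B3LYP-D3(BJ)/def2-SVP, in electronic energy in the gas phase, raises the barrier, counted from the separated molecules, by 4.8 kcal/mol.

Last comes the medium: what does a continuum around the molecules do to the barrier? Going from the gas phase to a conductor-like polarizable continuum model of acetonitrile at B3LYP-D3(BJ)/def2-SVP, in electronic energy, moves the barrier, counted from the separated molecules, by 1.0 kcal/mol, which counts as about the same. With the other model of that solvent, going from the gas phase to the SMD (solvation model based on density) continuum model of acetonitrile at B3LYP-D3(BJ)/def2-SVP, in electronic energy, lowers the barrier, counted from the separated molecules, by 1.1 kcal/mol. Now a second solvent: going from the gas phase to a conductor-like polarizable continuum model of toluene at B3LYP-D3(BJ)/def2-SVP, in electronic energy, moves the barrier, counted from the separated molecules, by 0.4 kcal/mol, which counts as about the same. For its partner model, going from the gas phase to the SMD (solvation model based on density) continuum model of toluene at B3LYP-D3(BJ)/def2-SVP, in electronic energy, moves the barrier, counted from the separated molecules, by 0.0 kcal/mol, which counts as about the same.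

Where does the step lead? The step has a reaction energy in electronic energy between the minima at the two ends of the path at B3LYP-D3(BJ)/def2-SVP in the gas phase that comes to -13.6 kcal/mol. It also has a reaction energy in electronic energy between the minima at the two ends of the path at ωB97M-V/def2-TZVP//B3LYP-D3(BJ)/def2-SVP in the gas phase that comes to -21.7 kcal/mol.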